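Question: what does "the barrier" mean for the ring closure between `CC[C:2](C)=[N+:9]=[N-:7]` and `[CH2:4]=[CH:8]C(=O)OC`, and from which zero is it counted?

Answer. The drawn structures come first. C2 of the diazo compound carries an ethyl group and a methyl group and is joined to N9, which is joined to the terminal N7. In the acrylate, C8 bears the methyl ester group and C4 is an unsubstituted methylene end. In the step `CC[C:2](C)=[N+:9]=[N-:7].COC(=O)[CH:8]=[CH2:4]>>CC[C@@:2]1(C)[N:9]=[N:7][CH2:4][C@@H:8]1C(=O)OC` the bond C2-C8 forms and the bond N7-C4 forms. The product `CC[C@@]1(C)N=NC[C@@H]1C(=O)OC` holds a ring of five atoms.

The forecaster reasoned that additions of this kind to an alkene bearing an ester are fast. It reasoned that the two alkyl groups on the diazo carbon would bring the frontier orbitals of the partners closer, and that they would also make the approach to the new quaternary centre harder. For the reaction energy the forecaster argued that two pi bonds are traded for two sigma bonds in an unstrained ring. It expected the loss of the charge separation of the diazo group to add to the release of energy.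

The convention for every energy below: the level is ωB97M-V/def2-TZVP//B3LYP-D3(BJ)/def2-SVP in the gas phase and the energies are given in electronic energy, unless something else is named; a barrier is counted from the separated molecules. In that convention the saddle point stands at a barrier of 6.0 kcal/mol in electronic energy above the separated molecules at ωB97M-V/def2-TZVP//B3LYP-D3(BJ)/def2-SVP in the gas phase. On this height, the blind forecast of 12.0 kcal/mol for the barrier in electronic energy above the separated molecules at ωB97M-V/def2-TZVP//B3LYP-D3(BJ)/def2-SVP in the gas phase lies 6.0 kcal/mol over the calculated value. The product side lies at a -43.0 kcal/mol reaction energy in electronic energy between the separate, relaxed molecules of the two sides at ωB97M-V/def2-TZVP//B3LYP-D3(BJ)/def2-SVP in the gas phase. The blind forecast of -37.0 kcal/mol for the reaction energy in electronic energy between the separate, relaxed molecules of the two sides at ωB97M-V/def2-TZVP//B3LYP-D3(BJ)/def2-SVP in the gas phase lies 6.0 kcal/mol over the calculated value.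

Now the kind of energy. With the vibrational ground state included, the calculation finds a barrier of 7.8 kcal/mol in electronic energy with zero-point energy above the separated molecules at ωB97M-V/def2-TZVP//B3LYP-D3(BJ)/def2-SVP in the gas phase. The enthalpy of activation is the difference in heat content between the transition state and the reactants, thermal terms included. Its value here is a barrier of 6.9 kcal/mol in enthalpy above the separated molecules at ωB97M-V/def2-TZVP//B3LYP-D3(BJ)/def2-SVP in the gas phase. The next kind is the free energy, with a barrier of 21.6 kcal/mol in free energy (harmonic, 1 atm) above the separated molecules at ωB97M-V/def2-TZVP//B3LYP-D3(BJ)/def2-SVP in the gas phase. As for the size of this step, going from electronic energy to free energy (harmonic, 1 atm) at B3LYP-D3(BJ)/def2-SVP in the gas phase raises the barrier, counted from the separated molecules, by 15.6 kcal/mol. Treating the low modes differently leads to a barrier of 21.9 kcal/mol in free energy (low modes after Grimme, 1 atm) above the separated molecules at ωB97M-V/def2-TZVP//B3LYP-D3(BJ)/def2-SVP in the gas phase. Changing the standard state as well leaves a barrier of 20.0 kcal/mol in free energy (low modes after Grimme, 1 M) above the separated molecules at ωB97M-V/def2-TZVP//B3LYP-D3(BJ)/def2-SVP in the gas phase.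

Finally the starting point of the count. The two partners form a complex on the way to the saddle point, and this complex is a zero of its own. Counted from it, the same saddle point has a barrier of 11.5 kcal/mol in electronic energy above the complex of the two partners at ωB97M-V/def2-TZVP//B3LYP-D3(BJ)/def2-SVP in the gas phase. The free-energy counterpart is a barrier of 14.6 kcal/mol in free energy (harmonic, 1 atm) above the complex of the two partners at ωB97M-V/def2-TZVP//B3LYP-D3(BJ)/def2-SVP in the gas phase. At the level of the geometry, counted from the complex of the two partners the barrier in electronic energy at B3LYP-D3(BJ)/def2-SVP in the gas phase is 8.2 kcal/mol higher than counted from the separated molecules. The depth of the complex is no sharp number here: in a double-zeta basis close partners borrow each other's basis functions, and that lowers both the complex and the transition state by a few kcal/mol against the separated molecules.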